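What sits on the reacting atoms, read off the drawing: `c1cc(ccc1S(=O)(=O)Nc1ccc(Cl)cc1)-n1nc(c([c:9]1[Cl:6])Br)C.C1C[NH:7]CC1>>Brc1[c:9](n(nc1C)-c1ccc(S(=O)(=O)Nc2ccc(Cl)cc2)cc1)[NH+:7]1CCCC1.[Cl-:6]`. In the substrate C9 carries Cl6, and its ring neighbours are the nitrogen bearing the aryl group with the sulfonamide and the carbon bearing bromine. That ring has five members, two of them adjacent nitrogens, with a methyl group on the carbon next to the bromine-bearing one. In the pyrrolidine N7 is a ring nitrogen with one hydrogen and two methylene neighbours. On the product side N7 sits on C9, keeps its hydrogen and has a formal positive charge, and Cl6 stands alone as chloride. Two bonds change: C9-N7 forms and C9-Cl6 breaks.

The step is an attack by a neutral amine on a heteroaryl carbon that carries chlorine.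

What is open: how high is the barrier of this one saddle point, and how many different numbers can fairly carry that name? Which kind of energy is quoted, and from which zero?

Convention for these notes: numbers mean gas-phase electronic energy, measured from the separated molecules, except where stated. Both energies and geometries were produced by OrbMol v2, a neural network potential. In that convention the calculation gives the saddle point a barrier that comes to 17.1 kcal/mol in electronic energy above the separate molecules. The barrier rests on one initial conformer.

Now the kind of energy, moving on from bare electronic energy to free energy. In the low-mode treatment after Grimme, each vibration's entropy lies between that of a harmonic oscillator and that of a free rotor, the softer the vibration the closer to the rotor, while zero-point energy and enthalpy stay harmonic. Free energy (low modes treated after Grimme, 298 K, 1 atm) instead of electronic energy lifts the barrier counted from the separate molecules by 15.8 kcal/mol. Written as one number, the saddle point carries a barrier that comes to 32.9 kcal/mol in free energy above the isolated molecules.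

From where is the barrier counted? Two partners are involved, which gives two zeros: the substrate and the pyrrolidine apart, or the two held together in a single minimum. The second choice gives the step a barrier that comes to 27.7 kcal/mol in electronic energy above the two partners' complex. The electronic barrier is 10.6 kcal/mol higher from the complex of both partners than from the isolated molecules. In free energy the step then has a barrier that comes to 28.8 kcal/mol in free energy above the two partners' complex.

This step shows a reaction energy that comes to -8.2 kcal/mol in electronic energy between the two end minima, with the products together as an ion pair (a count that starts at the reactant complex). The potential stands in for ωB97M-V with def2-TZVPD. To agree with DFT on similar steps, the energy of the saddle point was lowered by three tenths of a kcal/mol.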